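Let us put the reaction on the board: `CC(C)[C:5]#[N+:1][O-:2].CCO[C:7]#[CH:4]>>CCO[c:7]1[c:5](C(C)C)[n:1][o:2][cH:4]1`. Two bonds have to be made, C5-C7 and O2-C4, and the drawing asks for none to break outright. C5-N1 and C7-C4 stand as triple bonds on the left of the arrow and as ring bonds on the right. O2, N1, C5, C7 and C4 end up in one ring of five atoms.

Now the one change that we are here to look at. The molecule with the ethoxy group, `C#COCC`, stays the same in both reactions. What we swap is the group on C5: in one member it is isopropyl, `CC(C)[C:5]#[N+:1][O-:2]`, and in the other it is 4-fluorophenyl, `[O-:2][N+:1]#[C:5]c1ccc(F)cc1`. The 4-fluorophenyl member carries the same labels on the same atoms, so we can write the two reactions one under the other. The change sits directly on an atom that gains a bond, C5. O2, the other bonding end of that molecule, is reached through N1.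

That leaves us with some open questions. What does swapping the group do to the barrier? What happens to each of the two forming distances, C5-C7 and O2-C4? And what happens at the end of the path?

Energies now, and the terms we count them in: the setting, unless another is named: electronic energy, ωB97M-V/def2-TZVP//B3LYP-D3(BJ)/def2-SVP, the gas phase, with a barrier measured from the separated molecules. In the calculation, going from the 4-fluorophenyl member to the isopropyl member lowers the barrier in electronic energy above the separated molecules at ωB97M-V/def2-TZVP//B3LYP-D3(BJ)/def2-SVP in the gas phase by 1.1 kcal/mol, from 15.9 kcal/mol to 14.8 kcal/mol.

Next we look at the two transition states, one bond at a time. The group sits on C5. The bond to ask about now is C5-C7, and we want its length in each member. In the optimised structures, C5-C7 at the transition state of the isopropyl member, 2.18 Å, is shorter than that bond at the transition state of the 4-fluorophenyl member, 2.23 Å. Then we move to O2-C4, at the oxygen end of the same molecule. Here, O2-C4 at the transition state of the 4-fluorophenyl member, 2.33 Å, is shorter than that bond at the transition state of the isopropyl member, 2.40 Å.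

A word on terms for what comes next: by bond order is meant the Wiberg bond order in the IAO basis, at B3LYP-D3(BJ)/def2-SVP. How far have the two forming bonds come, and how evenly? The two members are about the same in the mean share of their change in bond order that the two forming bonds have made and the synchronicity, all at the transition state. As for the place of the saddle point on the path, the transition state is early in both members.

At the other end of the path stand the two rings, `CCOc1conc1C(C)C` and `CCOc1conc1-c1ccc(F)cc1`. For these two products, the reaction energy in electronic energy between the separate, relaxed molecules of the two sides at ωB97M-V/def2-TZVP//B3LYP-D3(BJ)/def2-SVP in the gas phase for the 4-fluorophenyl member, -87.5 kcal/mol, and that for the isopropyl member, -87.3 kcal/mol, are about the same.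

Back at the barrier, the calculation also finds that the barrier in electronic energy above the separated molecules at B3LYP-D3(BJ)/def2-SVP in the gas phase for the 4-fluorophenyl member, 11.4 kcal/mol, is higher than that for the isopropyl member, 10.0 kcal/mol.

Does the O2-C4 distance at the transition state go along with the barrier in this pair?

In this pair the lower barrier in electronic energy above the separated molecules at ωB97M-V/def2-TZVP//B3LYP-D3(BJ)/def2-SVP in the gas phase goes with the longer O2-C4 distance at the transition state.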